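`O=c1o[cH:2][cH:6][cH:8][cH:4]1.CC[C:7](C=O)=[CH2:5]`

The question is what exchanging the ethyl group on C7 for chlorine does to the barrier of the cycloaddition of a pyrone with an alkene bearing an aldehyde group, and what differs at the transition state.

As drawn, the ethyl member is `O=c1o[cH:2][cH:6][cH:8][cH:4]1.CC[C:7](C=O)=[CH2:5]>>CC[C@:7]1(C=O)[C@@H:2]2OC(=O)[C@@H:4]([CH:8]=[CH:6]2)[CH2:5]1`, and the chloro member is `O=c1o[cH:2][cH:6][cH:8][cH:4]1.O=C[C:7](Cl)=[CH2:5]>>O=C[C@@:7]1(Cl)[C@@H:2]2OC(=O)[C@@H:4]([CH:8]=[CH:6]2)[CH2:5]1`. The ring partner, `O=c1[cH:4][cH:8][cH:6][cH:2]o1`, is the same in both members. Its C2 stands next to the ring oxygen, and its C4 stands next to the carbonyl carbon of the lactone. The other partner has a methylene end, C5, and an alkene carbon, C7, which bears the aldehyde group and the group that varies. Two bonds form, C4-C5 and C2-C7. C5-C7, C6-C2 and C4-C8 drop to single bonds, and C8-C6 rises to a double bond. The varied group sits directly on C7, an atom that receives a new bond, and C5 is its neighbour.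

From the structures one would expect chlorine to pull electron density out of the alkene and to add to the pull of the aldehyde. The forecaster reasoned that this would make C5 more electrophilic. The forecaster argued that ethyl would push electron density into the alkene and raise its empty orbital. The forecaster thought that ethyl on C7 would hinder the approach of C2 and delay the bond between them. The forecaster concluded that the chloro member would have the lower barrier, and it guessed a definite gap between the two.

The setting, unless another is named: electronic energy, ωB97M-V/def2-TZVP//B3LYP-D3(BJ)/def2-SVP, the gas phase, with a barrier measured from the separated molecules. On the direction of the effect, the blind forecast that the chloro member would have the lower barrier holds: the barrier in electronic energy above the separated molecules at ωB97M-V/def2-TZVP//B3LYP-D3(BJ)/def2-SVP in the gas phase for the ethyl member, 19.0 kcal/mol, is higher than that for the chloro member, 17.8 kcal/mol. The blind forecast of 3.0 kcal/mol for the gap by which the chloro member would lie below the other, both barriers taken in electronic energy above the separated molecules at ωB97M-V/def2-TZVP//B3LYP-D3(BJ)/def2-SVP in the gas phase, came out 1.8 kcal/mol too large, which counts as a hit. In the calculation, the barrier in electronic energy above the separated molecules at ωB97M-V/def2-TZVP//B3LYP-D3(BJ)/def2-SVP in the gas phase of the chloro member lies 1.2 kcal/mol below that of the ethyl member.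

Now the transition states. Ethyl and chlorine both stand on C7, one of the two carbons of C2-C7. The bond to ask about next is C2-C7. By bond order is meant the Wiberg bond order in the IAO basis, by charge the IAO charge, at B3LYP-D3(BJ)/def2-SVP. The share of its change in bond order that C2-C7 has made at the transition state of the chloro member, 22%, is smaller than that at the transition state of the ethyl member, 29%. So the forecaster's guess that ethyl would delay this bond does not hold in the comparison with chlorine.

The other new bond, C4-C5, has C5 one atom away from the varied group. Each member's transition state can be read for how its two new bonds stand to each other: C4-C5 is further along than C2-C7 at the transition state of the ethyl member, and at the transition state of the chloro member, C4-C5 is further along than C2-C7. For that bond and for the other reacting carbons, the two members are about the same in the share of its change in bond order that C4-C5 has made, the charge on C4, the charge on C2 and the charge on C5, all at the transition state.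

The carbon that carries the varied group remains to be looked at. The charge on C7 at the transition state of the ethyl member, -0.06 e, is more positive than that at the transition state of the chloro member, -0.10 e.

The next question is where the step ends. The reaction energy in electronic energy between the separate, relaxed molecules of the two sides at ωB97M-V/def2-TZVP//B3LYP-D3(BJ)/def2-SVP in the gas phase for the chloro member, -28.2 kcal/mol, is lower than that for the ethyl member, -26.5 kcal/mol.

One further comparison takes the level of the geometries for the energies as well, and the barrier in electronic energy above the separated molecules at B3LYP-D3(BJ)/def2-SVP in the gas phase for the ethyl member, 14.0 kcal/mol, is higher than that for the chloro member, 12.0 kcal/mol.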